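As drawn, the azide `C[Si](C)(C)[N:7]=[N+:9]=[N-:4]` carries a trimethylsilyl group on N7, with N9 in the middle of the chain and N4 at its free end. The alkene `C/[CH:1]=[CH:8]/[N+](=O)[O-]` bears a methyl group on C1 and a nitro group on C8. In the product `C[C@H:1]1[C@H:8]([N+](=O)[O-])[N:4]=[N:9][N:7]1[Si](C)(C)C` two new bonds close the ring: N7-C1 forms and N4-C8 forms, while C1-C8 and N7-N9 each drop to a single bond. The silyl-bearing nitrogen thus ends up next to the methyl-bearing carbon, and the nitro group next to N4.

The forecaster reasoned that the nitro group should pull the barrier beneath that of a plain alkene. It thought that the methyl group on the alkene would take back part of this help. The forecaster expected some cost from the silyl group meeting the methyl-bearing carbon. For the energy of reaction, the forecaster argued that exchanging two pi bonds for two sigma bonds should release energy clearly.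

A word on conventions comes next: barriers are counted from the separated molecules; unless something else is named they are given in electronic energy, in the gas phase, at ωB97M-V/def2-TZVP//B3LYP-D3(BJ)/def2-SVP. For the closure of the ring the calculation gives a barrier in electronic energy above the separated molecules at ωB97M-V/def2-TZVP//B3LYP-D3(BJ)/def2-SVP in the gas phase that comes to 17.9 kcal/mol. On the height of this saddle point, the blind forecast of 17.0 kcal/mol for the barrier in electronic energy above the separated molecules at ωB97M-V/def2-TZVP//B3LYP-D3(BJ)/def2-SVP in the gas phase was 0.9 kcal/mol too low, which counts as a hit. The product side is described by a -23.1 kcal/mol reaction energy in electronic energy between the separate, relaxed molecules of the two sides at ωB97M-V/def2-TZVP//B3LYP-D3(BJ)/def2-SVP in the gas phase. The blind forecast of -30.0 kcal/mol for the reaction energy in electronic energy between the separate, relaxed molecules of the two sides at ωB97M-V/def2-TZVP//B3LYP-D3(BJ)/def2-SVP in the gas phase was 6.9 kcal/mol too low.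

The same saddle point can be quoted from another starting point. The two partners form a complex on their way to reaction, and from it one finds a barrier in electronic energy above the complex of the two partners at ωB97M-V/def2-TZVP//B3LYP-D3(BJ)/def2-SVP in the gas phase that comes to 24.4 kcal/mol.

The choice of method is the next variable. Keeping the structures of the saddle point and of the minima on both sides as B3LYP-D3(BJ)/def2-SVP gave them, the barrier in electronic energy above the separated molecules in the gas phase is 12.6 kcal/mol at B3LYP-D3(BJ)/def2-SVP, 17.5 kcal/mol at B3LYP-D3(BJ)/def2-TZVP, 20.9 kcal/mol at ωB97X-D/def2-TZVP and 17.9 kcal/mol at ωB97M-V/def2-TZVP. Against the level of the geometries, in electronic energy in the gas phase, the change from B3LYP-D3(BJ)/def2-SVP to B3LYP-D3(BJ)/def2-TZVP//B3LYP-D3(BJ)/def2-SVP raises the barrier, counted from the separated molecules, by 4.8 kcal/mol. For one of the range-separated functionals among them, in electronic energy in the gas phase, the change from B3LYP-D3(BJ)/def2-SVP to ωB97X-D/def2-TZVP//B3LYP-D3(BJ)/def2-SVP raises the barrier, counted from the separated molecules, by 8.3 kcal/mol.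

The medium is the remaining variable treated. Going from the gas phase to a conductor-like polarizable continuum model of toluene at B3LYP-D3(BJ)/def2-SVP, in electronic energy, moves the barrier, counted from the separated molecules, by 0.8 kcal/mol, which counts as about the same. With the other continuum, going from the gas phase to a conductor-like polarizable continuum model of acetonitrile at B3LYP-D3(BJ)/def2-SVP, in electronic energy, raises the barrier, counted from the separated molecules, by 1.2 kcal/mol.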